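Notes to self, selenium step. Here is what is drawn: `CCC(=O)CC[C@@:9](C)([CH3:1])[Se@@:2](C)=[O:6]>>CCC(=O)CC[C:9](C)=[CH2:1].C[Se:2][OH:6]`. C9 carries Se2, a methyl group, the methyl carbon C1 and a chain; two methylene groups along that chain stands the ketone. Se2 has a methyl group of its own and a double bond to O6. H1 sits on C1, next door to the carbon that holds selenium.

Across the arrow, the H1-O6 bond forms, H1-C1 breaks, C9-Se2 breaks, and C1-C9 rises to a double bond. One molecule goes in and two come out: the alkene with the ketone chain, and a small selenium molecule holding the methyl group, Se2, O6 and H1. The step drawn here, read from left to right, is a selenoxide syn elimination.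

The forecaster pictured O6 reaching over to H1 in one event with no intermediate. It reasoned that free rotation of the methyl group should make the needed arrangement easy to reach. The forecaster expected a strongly basic oxygen and a weak carbon-selenium bond to keep the transition state early. It concluded that the barrier should be on the easy side. The forecaster reasoned that a weak carbon-selenium bond and a carbon-hydrogen bond would be traded for a carbon-carbon pi bond and a strong oxygen-hydrogen bond. It expected the polarized selenium-oxygen double bond to give further gain on becoming a single bond. The forecaster concluded that the step should run clearly downhill.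

How high is the climb? Here the level is ωB97M-V/def2-TZVP//B3LYP-D3(BJ)/def2-SVP in the gas phase, energies are told in electronic energy and a barrier is measured from the reactant at its lowest located minimum, save where something else is named. Getting over the saddle point costs a 27.7 kcal/mol barrier in electronic energy above the reactant at its lowest located minimum at ωB97M-V/def2-TZVP//B3LYP-D3(BJ)/def2-SVP in the gas phase. The blind forecast of 20.0 kcal/mol for the barrier in electronic energy above the reactant at its lowest located minimum at ωB97M-V/def2-TZVP//B3LYP-D3(BJ)/def2-SVP in the gas phase turned out 7.7 kcal/mol too low.

How far does that figure move with the level? With the saddle point and the minima on both sides kept as optimised at B3LYP-D3(BJ)/def2-SVP, the barrier in electronic energy above the reactant at its lowest located minimum in the gas phase comes to 18.9 kcal/mol at B3LYP-D3(BJ)/def2-SVP, 21.5 kcal/mol at B3LYP-D3(BJ)/def2-TZVP, 24.5 kcal/mol at ωB97X-D/def2-SVP and 27.7 kcal/mol at ωB97M-V/def2-TZVP. Two shifts get a line each in these notes. With B3LYP-D3(BJ)/def2-SVP as the reference, B3LYP-D3(BJ)/def2-TZVP//B3LYP-D3(BJ)/def2-SVP gives a barrier, counted from the reactant at its lowest located minimum, that is 2.6 kcal/mol higher, in electronic energy in the gas phase. With B3LYP-D3(BJ)/def2-SVP as the reference, ωB97X-D/def2-SVP//B3LYP-D3(BJ)/def2-SVP gives a barrier, counted from the reactant at its lowest located minimum, that is 5.6 kcal/mol higher, in electronic energy in the gas phase.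

Now where the step leads. The path ends with a reaction energy of -2.2 kcal/mol in electronic energy between the minima at the two ends of the path at ωB97M-V/def2-TZVP//B3LYP-D3(BJ)/def2-SVP in the gas phase. Next comes a reaction energy of -4.6 kcal/mol in electronic energy between the minima at the two ends of the path at B3LYP-D3(BJ)/def2-SVP in the gas phase. The final entry is a reaction energy of 5.6 kcal/mol in electronic energy between the separate, relaxed molecules of the two sides at ωB97M-V/def2-TZVP//B3LYP-D3(BJ)/def2-SVP in the gas phase. The blind forecast of -12.0 kcal/mol for the reaction energy in electronic energy between the separate, relaxed molecules of the two sides at ωB97M-V/def2-TZVP//B3LYP-D3(BJ)/def2-SVP in the gas phase turned out 17.6 kcal/mol too low.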